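The azide `C[Si](C)(C)N=[N+]=[N-]` carries a trimethylsilyl group on one end of its chain of three nitrogen atoms. With labels it is `C[Si](C)(C)[N:2]=[N+:8]=[N-:5]`: the silicon sits on N2, the middle nitrogen N8 bears the formal positive charge, and the free end N5 bears the formal negative charge. The partner is `C=CC(N)=O`, with labels `NC(=O)[CH:4]=[CH2:9]`. Its alkene has two unlike ends: C4 holds the primary amide group and one hydrogen, and C9 is a plain methylene end.

The product `C[Si](C)(C)[N:2]1[N:8]=[N:5][C@@H:4](C(N)=O)[CH2:9]1` shows what has to happen. N2-C9 forms, and N5-C4 forms. The silyl-bearing nitrogen is thus joined to the methylene carbon, and the free azide end to the carbon next to the amide group. C9-C4 drops to a single bond, and so does N2-N8. In the product N2, N8, N5, C4 and C9 make up a ring of five atoms, N8 and N5 are drawn with a double bond between them, and the formal charges are gone. C4 has become a stereocentre.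

Three things are open. Where on the path does the transition state lie? How long are the two new bonds there, and what are their bond orders? How high is the barrier?

Two conventions are needed for the walk along the path. For the bonds, bond orders are Wiberg bond orders in the IAO basis. For the heights, energies are given in electronic energy at B3LYP-D3(BJ)/def2-SVP in the gas phase, unless something else is named, and a barrier is counted from the complex of the two partners.

Where is the top of the path? In the calculation, the transition state lies at 47% of the stretch of the path in which the bonds change. The reacting atoms form a ring of five atoms there, with the amide carbonyl group s-cis to the reacting C9-C4 double bond.

What do the two nitrogen-carbon contacts look like at that place? The things to look at are the gap from N2 to C9, the gap from N5 to C4, and the energy: 47% into the stretch of the path in which the bonds change, the electronic energy at B3LYP-D3(BJ)/def2-SVP in the gas phase stands at 22.0 kcal/mol above the complex of the two partners; N2-C9 is 2.01 Å long (bond order 0.44), N5-C4 is 2.19 Å long (0.35).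

How is this position to be judged? On that, judged by how far the bond changes have come, the transition state is central.

Do the changes come in separate phases? The computed path says that along the path the bonds change in one stage.

How high is the climb, then? The path's own level yields a barrier of 22.0 kcal/mol in electronic energy above the complex of the two partners at B3LYP-D3(BJ)/def2-SVP in the gas phase. A second energy on the same geometry gives a barrier of 24.2 kcal/mol in electronic energy above the complex of the two partners at ωB97M-V/def2-TZVP//B3LYP-D3(BJ)/def2-SVP in the gas phase.

What remains is the product end of the path. The same two distances are the thing to look at there, along with the place of the energy relative to the complex: 98% into the stretch of the path in which the bonds change, the electronic energy at B3LYP-D3(BJ)/def2-SVP in the gas phase stands at 6.4 kcal/mol below the complex of the two partners; N2-C9 is 1.51 Å long (bond order 0.95), N5-C4 is 1.62 Å long (0.90).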